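`C[C:1]1(C)[CH:6]=[C:2](C(F)(F)F)[CH:5]=[CH:7][S:3]1`

Note to self: read the drawing before anything else. Two methyl groups sit on C1, the ring carbon bonded to S3 and C6. The trifluoromethyl group sits on C2, next to C6, and C6, C5 and C7 carry one hydrogen each. S3 has no substituent; its two bonds are the ring bonds to C1 and C7. The ring has six atoms, running S3, C1, C6, C2, C5, C7, with double bonds at C6-C2 and C5-C7. The step as drawn: `C[C:1]1(C)[CH:6]=[C:2](C(F)(F)F)[CH:5]=[CH:7][S:3]1>>C[C:1](C)=[CH:6]/[C:2](C(F)(F)F)=[CH:5]\[CH:7]=[S:3]`. As drawn, from left to right, this step is a six-electron ring opening of a 2H-thiopyran, in which the bond from sulfur to the saturated ring carbon breaks, to an open-chain thiocarbonyl compound with a cis middle double bond. S3-C1 breaks and the ring is gone. C1-C6 rises to a double bond, C6-C2 drops to a single bond, C2-C5 rises to a double bond, C5-C7 drops to a single bond, and S3-C7 rises to a double bond. That leaves an open chain with the two methyl groups on a double-bonded end carbon, C1, and a bare thiocarbonyl sulfur, S3, at the other end. The geometries come from B3LYP-D3(BJ)/def2-SVP; the barriers, electronic energies in the gas phase, count from the reactant at its lowest located minimum. 24.2 kcal/mol at B3LYP-D3(BJ)/def2-SVP, 24.9 kcal/mol at B3LYP-D3(BJ)/def2-TZVP: this step's barrier moves by +0.7 kcal/mol between the two. In its class 290 steps are computed alike, median move +0.3 kcal/mol; eight of ten of those steps lie between +0.1 kcal/mol and +0.7 kcal/mol: this step lies at the upper edge of that span. In the median the class hardly moves, by +0.3 kcal/mol: what matters is the allowance; the barrier at B3LYP-D3(BJ)/def2-TZVP of a next step computed alike is estimated by its barrier at B3LYP-D3(BJ)/def2-SVP with the class's median added, give or take 0.4 kcal/mol: eight of ten or more of the counted steps lay inside. Left as it stands, this step's 24.2 kcal/mol at B3LYP-D3(BJ)/def2-SVP lies 0.7 kcal/mol from its barrier at B3LYP-D3(BJ)/def2-TZVP; the sum comes to 24.5 kcal/mol with the median, 0.4 kcal/mol away: within the allowance. This step is itself among the 290 steps counted. B3LYP-D3(BJ)/def2-TZVP puts this step's barrier too low: on the same geometries ωB97M-V/def2-TZVP gives 32.8 kcal/mol.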